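`Clc1cccc([C:8]([CH:3]=[C:1]=[O:10])=[O:6])c1.CO[C:4]#[CH:7]`

Both reactions join the same alkyne, `[CH:7]#[C:4]OC`, to a ketene that carries an aroyl group on C3. In the alkyne, C7 is the terminal carbon and C4 carries the methoxy group. In the ketene, C1 is doubly bonded to O10 and to C3, and C3 is joined to the carbonyl carbon C8, whose oxygen is O6. Two bonds form, O6-C4 and C1-C7. The products, `CO[c:4]1[cH:7][c:1](=[O:10])[cH:3][c:8](-c2cccc(Cl)c2)[o:6]1` and `CO[c:4]1[cH:7][c:1](=[O:10])[cH:3][c:8](-c2c(F)c(F)c(F)c(F)c2F)[o:6]1`, each hold a six-membered ring with one ring oxygen. Only the aryl group on C8 differs: the 3-chlorophenyl member starts from `[O:10]=[C:1]=[CH:3][C:8](=[O:6])c1cccc(Cl)c1`, the pentafluorophenyl member from `[O:10]=[C:1]=[CH:3][C:8](=[O:6])c1c(F)c(F)c(F)c(F)c1F`. C8 itself takes on no new neighbour. It stands next to O6, an atom of a forming bond, and C3 lies between it and C1.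

From these structures the forecaster reasoned that the aryl group would pass its effect through the carbonyl to the ketene carbon C1. A 3-chlorophenyl group was expected to withdraw mildly by induction. A pentafluorophenyl group should withdraw strongly through its five fluorines. The forecaster thought that this withdrawal would make C1 a better electrophile toward C7. The ortho fluorines were expected to twist the ring and to leave the effect largely inductive. The forecaster reasoned that the same withdrawal would make O6 a poorer nucleophile toward C4. The forecaster judged that the carbon-carbon bond would count for more. The forecaster concluded that the pentafluorophenyl member would have the lower barrier by a clear margin.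

Barriers are counted from the separated molecules; unless something else is named they are given in electronic energy, in the gas phase, at ωB97M-V/def2-TZVP//B3LYP-D3(BJ)/def2-SVP. The blind forecast that the pentafluorophenyl member would have the lower barrier holds: the barrier in electronic energy above the separated molecules at ωB97M-V/def2-TZVP//B3LYP-D3(BJ)/def2-SVP in the gas phase for the pentafluorophenyl member, 7.7 kcal/mol, is lower than that for the 3-chlorophenyl member, 9.5 kcal/mol. From one member to the other, the barrier in electronic energy above the separated molecules at ωB97M-V/def2-TZVP//B3LYP-D3(BJ)/def2-SVP in the gas phase of the 3-chlorophenyl member lies 1.8 kcal/mol above that of the pentafluorophenyl member. The blind forecast of 2.0 kcal/mol for the gap by which the pentafluorophenyl member would lie below the other, both barriers taken in electronic energy above the separated molecules at ωB97M-V/def2-TZVP//B3LYP-D3(BJ)/def2-SVP in the gas phase, came out 0.2 kcal/mol too large, which counts as a hit.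

The transition states come next, each with two forming bonds. By bond order is meant the Wiberg bond order in the IAO basis, at B3LYP-D3(BJ)/def2-SVP. The group on C8 stands next to O6, and the question begins at O6-C4. The optimised structures have lengths of 2.66 Å for O6-C4 and 2.11 Å for C1-C7 at the transition state of the 3-chlorophenyl member, and lengths of 2.68 Å for O6-C4 and 2.15 Å for C1-C7 at the transition state of the pentafluorophenyl member. Across the pair, the two members are about the same in the O6-C4 distance, the share of its change in bond order that O6-C4 has made and the share of its change in bond order that C1-C7 has made, all at the transition state. The other forming bond joins C7 to the ketene carbon C1, and here C1-C7 at the transition state of the pentafluorophenyl member, 2.15 Å, is longer than that bond at the transition state of the 3-chlorophenyl member, 2.11 Å. Within each member the two forming bonds can be set side by side. C1-C7 is further along than O6-C4 at the transition state of the 3-chlorophenyl member, and at the transition state of the pentafluorophenyl member, O6-C4 is less advanced than C1-C7. The transition state is early in both members. The step ends at the ring, with the methoxy group on C4 and the aryl group on C8: the reaction energy in electronic energy between the separate, relaxed molecules of the two sides at ωB97M-V/def2-TZVP//B3LYP-D3(BJ)/def2-SVP in the gas phase for the pentafluorophenyl member, -71.3 kcal/mol, and that for the 3-chlorophenyl member, -70.8 kcal/mol, are about the same. One further comparison concerns the barrier: the barrier in electronic energy above the separated molecules at B3LYP-D3(BJ)/def2-SVP in the gas phase for the 3-chlorophenyl member, 2.7 kcal/mol, is higher than that for the pentafluorophenyl member, 1.2 kcal/mol.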